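The question is which bonds change in the step `N[C:6]1=[C:2](O)C[C:4](=O)[CH2:5]1>>N[C:6]([C:2]1(O)C[C:4]1=O)=[CH2:5]` and how high its barrier is in the calculation.

In `N[C:6]1=[C:2](O)C[C:4](=O)[CH2:5]1` the amino group sits on C6 and the hydroxyl group on C2, and these two carbons share the double bond of the ring. Neither C2 nor C6 bears a hydrogen. C4 is a ketone carbon: it bears a doubly bonded oxygen and no hydrogen. The methylene group C5 stands between C4 and C6, and an unlabelled methylene group stands between C4 and C2. The reactant is therefore a cyclopentenone, with a ring of five carbons: C2, C4, C5, C6 and the unlabelled methylene carbon. A class means here the same pattern of bonds that form, break or change their order, between the same elements; its members are steps of two public data sets, computed anew.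

C2-C4 forms, joining the carbon that bears the hydroxyl group to the ketone carbon. C5-C4 breaks, which parts the ketone carbon from the methylene group C5. C5-C6 rises to a double bond, and C2-C6 drops to a single bond. The bonds from carbon to nitrogen and to oxygen stay as drawn, and every hydrogen stays on its atom. At the saddle point the reacting atoms C2, C4, C5 and C6 form a ring of four atoms. The product `N[C:6]([C:2]1(O)C[C:4]1=O)=[CH2:5]` is a cyclopropanone: its new ring of three atoms is made of C2, C4 and the unlabelled methylene carbon. C2 now bears the hydroxyl group and an open chain in which C6 carries the amino group and ends in the methylene group C5.

Counted from the minimum at the reactant end of the path: electronic energies, gas phase, geometries from B3LYP-D3(BJ)/def2-SVP throughout. The barrier of this step: 68.5 kcal/mol at B3LYP/def2-SVP; 68.1 kcal/mol at B3LYP-D3(BJ)/def2-SVP; the move, -0.4 kcal/mol. Eight of ten of the 808 steps of its class computed alike show a move between -1.4 kcal/mol and +0.4 kcal/mol, with a median of -0.4 kcal/mol: this step lies inside that span. A small median move, -0.4 kcal/mol: what counts on a next step of this class computed alike is the allowance, 1.0 kcal/mol around the barrier at B3LYP/def2-SVP with the median added: it held in eight of ten or more of these steps. For this step the sum is 68.1 kcal/mol and the barrier at B3LYP-D3(BJ)/def2-SVP 68.1 kcal/mol: 0.0 kcal/mol apart, within the allowance; with nothing added the two barriers lie 0.4 kcal/mol apart; this step is itself among the 808 steps counted.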